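`CC(=O)[N-:5][N+:7](C)=[CH2:8].CC(=O)O[CH:1]=[CH2:2]`

Let us put the bonds on the board. C8-C2 forms, and N5-C1 forms. Those are the two new bonds, and they join the two partners into a ring. Alongside them, C8-N7 drops to a single bond, and C2-C1 drops to a single bond.

Now the molecules. One partner is `CC(=O)[N-:5][N+:7](C)=[CH2:8]`. In it N5 carries the formal negative charge and an acetyl group, N7 carries the formal positive charge and a methyl group, and C8 is the methylene end. The other partner is `CC(=O)O[CH:1]=[CH2:2]`, in which C1 bears the acetoxy group and C2 is the unsubstituted methylene end of the alkene. The product is `CC(=O)O[C@@H:1]1[N:5](C(C)=O)[N:7](C)[CH2:8][CH2:2]1`. Its ring has five members, namely C1, N5, N7, C8 and C2, and the formal charges are gone. C1 has become a stereocentre, bonded to the acetoxy oxygen and to the acylated nitrogen. The transition state we are discussing is the endo one.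

What do we want to know? How high is the barrier? Where on the path does the transition state lie? And where do the two new bonds stand as we walk from the reactant end to the product end?

Two conventions, so that we all read the same thing. On the bonding, by bond order is meant the Wiberg bond order in the IAO basis, by charge the IAO charge. On the energies, barriers are counted from the complex of the two partners; unless something else is named they are given in electronic energy, in the gas phase, at B3LYP-D3(BJ)/def2-SVP.

We start on the reactant side of the summit and look at the two gaps, from the methylene end C8 to C2 and from the nitrogen N5 to C1. In the calculation, at 25% of the stretch of the path in which the bonds change the electronic energy at B3LYP-D3(BJ)/def2-SVP in the gas phase is 10.4 kcal/mol above the complex of the two partners, with C8-C2 at 2.42 Å (bond order 0.19), N5-C1 at 2.43 Å (0.15).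

Next we ask where the summit is. On this path the transition state lies at 39% of the stretch of the path in which the bonds change. By the usual measure, judged by how far the bond changes have come, the transition state is early. Is there anything between the partners and the ring, a resting place along the way? As computed, the path runs in one stage.

Now we step across to the product side and look at the same two distances and their bond orders again. There at 50% of the stretch of the path in which the bonds change the electronic energy at B3LYP-D3(BJ)/def2-SVP in the gas phase is 10.7 kcal/mol above the complex of the two partners, with C8-C2 at 2.02 Å (bond order 0.57), N5-C1 at 2.21 Å (0.37).

How does each new bond pace itself over the whole stretch? For the carbon-carbon bond, C8-C2 reaches half of its change at 46% of the stretch of the path in which the bonds change. For the carbon-nitrogen bond, N5-C1 reaches half of its change at 62% of that stretch.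

That leaves the height itself, which we write in the corner of the board. The optimised saddle point corresponds to a barrier of 12.4 kcal/mol in electronic energy above the complex of the two partners at B3LYP-D3(BJ)/def2-SVP in the gas phase. On the same geometries, the second functional yields a barrier of 16.7 kcal/mol in electronic energy above the complex of the two partners at ωB97M-V/def2-TZVP//B3LYP-D3(BJ)/def2-SVP in the gas phase.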